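Here is what the forecaster saw first: `COC(=O)CC[C:3]#[CH:7].C[S:9][OH:5]>>COC(=O)CC/[CH:3]=[CH:7]/[S@@:9](C)=[O:5]`. The forecaster thought at once of a cyclic arrangement of atoms. The step drawn here, read from left to right, is a syn addition of a sulfenic acid to an alkyne over five centres, giving the vinyl sulfoxide. Partner A is `[CH:7]#[C:3]CCC(=O)OC`, which bears C3 and C7, and partner B is `C[S:9][OH:5]`, which bears H5, O5 and S9.

I read the drawing myself before going on. C7 is the terminal carbon of the triple bond and keeps its own hydrogen. C3 is the internal carbon and carries the chain. Two methylene groups stand between C3 and the ester group. H5 starts on O5 and ends on C3. S9 keeps its methyl group. C7-S9 forms, C3-H5 forms, O5-H5 breaks. I commit to those three bonds and to nothing else yet.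

Now I retrace how the forecaster reasoned. The forecaster reasoned that the ester group stood too remote to do more than pull mildly on the alkyne. The forecaster argued that the hydrogen transfer would largely set the barrier. The forecaster reasoned that a strong carbon-sulfur bond and a polar sulfur-oxygen bond would be gained for the loss of one weak bond at O5. It concluded that the step should release energy clearly, and that the transition state should stand near the middle of the path. Out of this would come one figure for the barrier and one distance each for C7-S9 and C3-H5. The forecaster concluded that the transition state would be central.

I go to the saddle point now, one bond at a time. I take the bond to the moving hydrogen. The optimised structure has C3-H5 at 1.45 Å at the transition state. The forecast of 1.55 Å for C3-H5 was 0.10 Å too long, which counts as a hit. I move to the bond that joins the two partners at sulfur. The same structure has C7-S9 at 2.34 Å. The forecast of 2.30 Å for C7-S9 was 0.04 Å too short, which counts as a hit. I still owe the breaking bond. It runs from O5-H5 at 0.98 Å at the reactant end of the path to O5-H5 at 1.16 Å at the transition state.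

Lengths alone leave me unsure how far each bond has come, and I want a second measure. By bond order is meant the Wiberg bond order in the IAO basis, by charge the IAO charge, at B3LYP-D3(BJ)/def2-SVP. The saddle point carries a bond order of 0.35 for C3-H5 at the transition state, a bond order of 0.41 for C7-S9 and a bond order of 0.52 for O5-H5. The old triple bond stands at a bond order of 2.35 for C3-C7. C3-H5 has covered 38% of the way to its product bond order. C7-S9 has covered 47% of the way to its product bond order. O5-H5 has covered 38% of the way to its product bond order. O5-H5 and C3-H5 are about equally far along at the transition state. Is there an intermediate anywhere on the way? The path runs in one stage. The three forming and breaking bonds have made 41% of their change in bond order on average at the transition state, with a synchronicity of 0.93 at the transition state. On the look of the saddle point: the blind forecast that the transition state would be central holds: the transition state is central.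

Next I follow the charge between the partners. Partner B has given up 0.17 e of charge at the transition state. Partner A has taken up 0.17 e of charge at the transition state. On the sulfur I find 0.32 e on S9 at the reactant end of the path and 0.63 e on S9 at the transition state. On the internal carbon I find -0.02 e on C3 at the reactant end of the path and -0.18 e on C3 at the transition state. The frontier orbitals come next. The gap from the HOMO of partner A to the LUMO of partner B at B3LYP-D3(BJ)/def2-SVP, 7.3 eV, is larger than the gap from the HOMO of partner B to the LUMO of partner A at B3LYP-D3(BJ)/def2-SVP, 6.2 eV.

Now the energy, which I have kept for the end. What follows is electronic energy at ωB97X-D/def2-TZVP on geometries from B3LYP-D3(BJ)/def2-SVP in the gas phase wherever nothing else is named, with each barrier counted from the separated molecules. I begin with the price of bending both partners. The electronic distortion energy of partner A at B3LYP-D3(BJ)/def2-SVP in the gas phase, 20.2 kcal/mol, and that of partner B, 19.7 kcal/mol, are about the same. Against that stands an electronic interaction energy of -33.2 kcal/mol between the two distorted partners at the transition state at B3LYP-D3(BJ)/def2-SVP in the gas phase. For the two sides of the drawn equation I get a reaction energy in electronic energy between the separate, relaxed molecules of the two sides at ωB97X-D/def2-TZVP//B3LYP-D3(BJ)/def2-SVP in the gas phase that comes to -29.3 kcal/mol. I check the surrounding medium as well. Going from the gas phase to the SMD (solvation model based on density) continuum model of toluene at B3LYP-D3(BJ)/def2-SVP, in electronic energy, raises the barrier, counted from the separated molecules, by 2.6 kcal/mol. Going from the gas phase to the SMD (solvation model based on density) continuum model of acetonitrile at B3LYP-D3(BJ)/def2-SVP, in electronic energy, raises the barrier, counted from the separated molecules, by 4.4 kcal/mol. One question is left, the height of the climb itself. Keeping the structures of the saddle point and of the minima on both sides as B3LYP-D3(BJ)/def2-SVP gave them, the barrier in electronic energy above the separated molecules in the gas phase is 6.8 kcal/mol at B3LYP-D3(BJ)/def2-SVP, 10.7 kcal/mol at B3LYP-D3(BJ)/def2-TZVP, 15.6 kcal/mol at M06-2X/def2-TZVP, 7.6 kcal/mol at PBE0-D3(BJ)/def2-TZVP and 15.0 kcal/mol at ωB97X-D/def2-TZVP. The blind forecast of 22.0 kcal/mol for the barrier in electronic energy above the separated molecules at ωB97X-D/def2-TZVP//B3LYP-D3(BJ)/def2-SVP in the gas phase was 7.0 kcal/mol too high.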